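The forecaster thought about polarity the moment it saw the step we have on the board: `O=[C:6]=[CH:7]Cl.COC(C)=[C:3]=[O:1]>>CO/C(C)=[C:3]1\[C@H:7](Cl)[C:6](=O)[O:1]1`. The step drawn here, read from left to right, is a [2+2] cycloaddition of two ketenes to a 4-alkylidene beta-lactone (the diketene type). Partner A is `O=[C:6]=[CH:7]Cl`, which bears C6 and C7, and partner B is `COC(C)=[C:3]=[O:1]`, which bears O1 and C3.

Let us read the drawing together before we go further. In partner A, C7 carries the chlorine and one hydrogen, and C6 stands between C7 and an oxygen. In partner B, C3 stands between O1 and the carbon that bears the methoxy and methyl groups. Two bonds form, C7-C3 and C6-O1. C7-C6 drops to a single bond, and C3-O1 drops to a single bond. The product as drawn holds a four-membered ring, with a double bond leaving it to the carbon that bears the methoxy group.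

Now we follow the forecaster's line of thought. The forecaster reasoned that the chlorine on C7 should withdraw density and make C6 a strong electrophile. It reasoned that the methoxy and methyl groups should make partner B electron-rich, with O1 as its best donor site. The first contact would then be O1 reaching toward C6. C7 would gain density at that stage and would deliver it to C3 to close the ring. The forecaster therefore expected the carbon-oxygen bond to be well advanced at the saddle point and the carbon-carbon bond to be still long. It judged that one bond in good progress and another barely started would make the transition state central. The forecaster argued that the match between the partners should lower the cost of the step. It also expected the loss of the cumulated bonds and the emerging four-membered ring to add to that cost.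

We begin with the geometry, on the new carbon-carbon bond. The calculation places C7-C3 at 1.50 Å at the product end of the path and C7-C3 at 1.93 Å at the transition state. The forecast of 2.45 Å for C7-C3 came out 0.52 Å too long. The carbon-oxygen bond has its own pair of distances, C6-O1 at 1.39 Å at the product end of the path and C6-O1 at 2.33 Å at the transition state. The forecast of 1.85 Å for C6-O1 came out 0.48 Å too short.

Distances are one measure and electrons are another, so let us add the second to the board. Bond orders are Wiberg bond orders in the IAO basis and charges are IAO charges, at B3LYP-D3(BJ)/def2-SVP. The two forming bonds stand at C7-C3 with a bond order of 0.43 at the transition state and C6-O1 with a bond order of 0.13. The two drawn double bonds of the partners stand at C7-C6 with a bond order of 1.32 and C3-O1 with a bond order of 1.57. Next we ask how far the new bonds have travelled. C7-C3 has covered 43% of the way to its product bond order, while C6-O1 has covered 13% of the way to its product bond order. The two forming bonds have made 28% of their change in bond order on average. The blind forecast that the transition state would be central does not hold: the transition state is early.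

That leaves the energies, and we take them slowly. The level is B3LYP-D3(BJ)/def2-TZVP//B3LYP-D3(BJ)/def2-SVP in the gas phase and the energies are given in electronic energy, unless something else is named; a barrier is counted from the complex of the two partners. Across the whole step we write down a reaction energy of -33.3 kcal/mol in electronic energy between the minima at the two ends of the path at B3LYP-D3(BJ)/def2-TZVP//B3LYP-D3(BJ)/def2-SVP in the gas phase. Then we split the climb into its parts, with the price of bending each molecule on the left of the board. The electronic distortion energy of partner A at B3LYP-D3(BJ)/def2-SVP in the gas phase, 9.3 kcal/mol, is smaller than that of partner B, 14.5 kcal/mol. On the right we write an electronic interaction energy of -12.7 kcal/mol between the two distorted partners at the transition state at B3LYP-D3(BJ)/def2-SVP in the gas phase. The 9.3 kcal/mol of electronic energy to distort partner A, the 14.5 kcal/mol of electronic energy to distort partner B and the electronic interaction energy of -12.7 kcal/mol between them add up to the barrier of 11.1 kcal/mol in electronic energy above the separated molecules at B3LYP-D3(BJ)/def2-SVP in the gas phase. The figure we came for is a barrier of 16.9 kcal/mol in electronic energy above the complex of the two partners at B3LYP-D3(BJ)/def2-TZVP//B3LYP-D3(BJ)/def2-SVP in the gas phase. The blind forecast of 21.0 kcal/mol for the barrier in electronic energy above the complex of the two partners at B3LYP-D3(BJ)/def2-TZVP//B3LYP-D3(BJ)/def2-SVP in the gas phase came out 4.1 kcal/mol too high. This step's reaction energy is better taken from ωB97M-V/def2-TZVP, which on the same geometries gives -40.0 kcal/mol.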